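Notes to self on this step: `CC(C)(F)[C:6]#[CH:7].C[BH:8]C>>CC(C)(F)/[CH:6]=[CH:7]/[B:8](C)C`.

On first sight of these structures the forecaster pictured boron engaging the triple bond through one cyclic transition state, with the hydride transfer to C6 lagging behind. The step drawn here, read from left to right, is a hydroboration of an alkyne by a free monomeric borane, boron and hydrogen adding to one side over four centres. Partner A is `[CH:7]#[C:6]C(C)(C)F`, which bears C6 and C7, and partner B is `C[BH:8]C`, which bears B8 and H8. Reading the drawing: C6 carries the tertiary carbon with its fluorine and two methyl groups, and C7 is the terminal carbon with its hydrogen. Boron carries two methyl groups and H8. C7-B8 and C6-H8 form, B8-H8 breaks, and the C7-C6 triple bond drops to a double bond.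

The forecaster reasoned that the alkyne would act as donor toward the empty orbital on boron. It judged that the fluorine would make the triple bond a somewhat poorer donor and nudge the barrier up. The forecaster thought that the two methyl groups would still leave boron electrophilic enough. It guessed one figure for the barrier above the separated molecules. The forecaster pictured the transition state as a loose pi complex, and it guessed lengths for C7-B8 and B8-H8 on that picture. It concluded that the transition state should be early, since boron would have moved toward C7 while the hydride would have hardly started.

Now the calculation. The saddle point has a single imaginary frequency of 197i cm-1, and along the path the bonds change in one stage. Of the stretching of the three forming and breaking bonds in the imaginary mode, C6-H8 makes up 70%.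

Energies next. The level is PBE0-D3(BJ)/def2-TZVP//B3LYP-D3(BJ)/def2-SVP in the gas phase and the energies are given in electronic energy, unless something else is named; a barrier is counted from the separated molecules. The step as a whole comes to a -57.7 kcal/mol reaction energy in electronic energy between the separate, relaxed molecules of the two sides at PBE0-D3(BJ)/def2-TZVP//B3LYP-D3(BJ)/def2-SVP in the gas phase. For the barrier there is a barrier in electronic energy above the separated molecules at ωB97X-D/def2-TZVP//B3LYP-D3(BJ)/def2-SVP in the gas phase that comes to 2.0 kcal/mol. Next comes a barrier in electronic energy above the complex of the two partners at PBE0-D3(BJ)/def2-TZVP//B3LYP-D3(BJ)/def2-SVP in the gas phase that comes to 0.8 kcal/mol. And then there is a barrier in electronic energy above the separated molecules at PBE0-D3(BJ)/def2-TZVP//B3LYP-D3(BJ)/def2-SVP in the gas phase that comes to -2.6 kcal/mol. The blind forecast of 10.0 kcal/mol for the barrier in electronic energy above the separated molecules at PBE0-D3(BJ)/def2-TZVP//B3LYP-D3(BJ)/def2-SVP in the gas phase was 12.6 kcal/mol too high. The separated molecules first bind to a complex that lies 3.4 kcal/mol below them; the saddle point lies above that complex and below the separated molecules: hence the minus sign.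

Reaching the saddle-point geometry costs each partner something: the electronic distortion energy of partner B at B3LYP-D3(BJ)/def2-SVP in the gas phase, 15.9 kcal/mol, is larger than that of partner A, 4.0 kcal/mol. Against that stands an electronic interaction energy of -20.3 kcal/mol between the two distorted partners at the transition state at B3LYP-D3(BJ)/def2-SVP in the gas phase.

On to the geometry. Against a C7-B8 distance of 1.56 Å at the product end of the path, the boron-carbon contact spans a C7-B8 distance of 1.85 Å at the transition state. The forecast of 1.85 Å for C7-B8 was exactly right, which counts as a hit. The breaking bond goes from a B8-H8 distance of 1.21 Å at the reactant end of the path to a B8-H8 distance of 1.23 Å at the transition state. The forecast of 1.35 Å for B8-H8 was 0.12 Å too long. The hydrogen's new partner appears as a C6-H8 distance of 1.98 Å, against a C6-H8 distance of 1.10 Å at the product end of the path.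

Then the electrons. Bond orders are Wiberg bond orders in the IAO basis and charges are IAO charges, at B3LYP-D3(BJ)/def2-SVP. Boron goes from a charge of 0.22 e on B8 at the reactant end of the path to a charge of 0.04 e on B8 at the transition state. The internal alkyne carbon goes from a charge of -0.03 e on C6 at the reactant end of the path to a charge of 0.08 e on C6 at the transition state.

The saddle point carries C7-B8 with a bond order of 0.46, C6-H8 with a bond order of 0.07 and B8-H8 with a bond order of 0.82. The carbon-carbon bond shows C7-C6 with a bond order of 2.40. Measured as progress, C7-B8 has covered 42% of the way to its product bond order, C6-H8 has covered 7% of the way to its product bond order and B8-H8 has covered 15% of the way to its product bond order. On average the three forming and breaking bonds stand at 21% of their change in bond order. The blind forecast that the transition state would be early holds: the transition state is early.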